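Which groups sit on the reacting atoms of the step `CC[C:2](C)=[N+:1]=[N-:4].O=C[CH:3]=[CH2:5]>>CC[C@:2]1(C)[N:1]=[N:4][CH2:5][C@@H:3]1C=O`? The step drawn here, read from left to right, is a 1,3-dipolar cycloaddition of a diazo compound to an alkene.

On the left, C2 of the diazo compound carries a methyl group and an ethyl group, and the chain runs on from C2 through N1 to the terminal nitrogen N4, with a formal positive charge on N1 and a formal negative charge on N4. The partner is acrolein, a three-carbon aldehyde: C3 carries the formyl group and one hydrogen, and C5 is its methylene end, joined to C3 by a double bond.

What stands on the right? One molecule, a ring of five atoms running C2, N1, N4, C5, C3 and back to C2, with a double bond between N1 and N4 and no formal charge on either.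

Which bonds are new, and which are gone? Two bonds form, C2-C3 and N4-C5, and they close the ring. Nothing is gone entirely: C2-N1 drops to a single bond, and C3-C5 drops to a single bond.

What do the reacting atoms carry on the right? C2 has four different neighbours: the methyl group, the ethyl group, N1 and C3. C3 has the formyl group, one hydrogen, C2 and C5. Both are drawn as stereocentres with a defined configuration. C5 is a methylene group between C3 and N4.

Reaction energies are differences between the separate, relaxed molecules of the two sides; the geometries come from B3LYP-D3(BJ)/def2-SVP and stay the same at both levels; the comparison is of electronic energies in the gas phase. This step's reaction energy is -24.4 kcal/mol at B3LYP/def2-SVP and -33.2 kcal/mol at B3LYP-D3(BJ)/def2-SVP; that is a shift of -8.8 kcal/mol. Over 719 counted steps of this class, the shift has its median at -7.8 kcal/mol; -9.7 kcal/mol to -6.3 kcal/mol holds eight of ten; this step, one of those counted, lies inside that span. As to a further step of the class, take 7.8 kcal/mol off the value at B3LYP/def2-SVP, and the result estimates that step's reaction energy at B3LYP-D3(BJ)/def2-SVP, allowing 1.9 kcal/mol, that span's farthest reach from its median; that margin is on the change of level alone. Applied to this step, the rule turns -24.4 kcal/mol into -32.2 kcal/mol (less 7.8 kcal/mol); the calculation at B3LYP-D3(BJ)/def2-SVP has -33.2 kcal/mol; the two values lie 1.0 kcal/mol apart, inside the margin.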